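`C[c:1]1[n:7][n:9](-c2cccc(-c3ncco3)c2)[c:2](=O)[o:3]1>>C[C:1]#[N+:7][N-:9]c1cccc(-c2ncco2)c1.O=[C:2]=[O:3]`

`C[c:1]1[n:7][n:9](-c2cccc(-c3ccoc3)c2)[c:2](=O)[o:3]1>>C[C:1]#[N+:7][N-:9]c1cccc(-c2ccoc2)c1.O=[C:2]=[O:3]`

Taken from left to right as drawn, each of the two reactions is a loss of carbon dioxide from a 1,3,4-oxadiazol-2(3H)-one to a nitrile imine.

Same in both reactions: the left-hand side is one molecule, a five-membered ring of C1, N7, N9, C2 and O3, with a methyl group on C1, a carbonyl oxygen on C2 and a phenyl ring on N9. The right-hand side is two molecules. One is carbon dioxide: C2, O3 and the carbonyl oxygen. The other is an open chain running C1, N7, N9, with the methyl group on C1, the phenyl ring on N9, a formal plus charge on N7 and a formal minus charge on N9.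

Two bonds break, C1-O3 and N9-C2, and that opens the ring. Note for later: no pair of atoms is bonded on the right that was apart on the left. What the right-hand side has new is multiple bonding. C2-O3 rises to a double bond, and C1-N7, double as drawn in the ring, is a triple bond in the chain.

The one thing that differs is the group on the phenyl ring, meta to the ring carbon bonded to N9. In the oxazol-2-yl member it is an oxazole ring, joined through the carbon between its oxygen and its nitrogen. In the 3-furyl member it is a furan ring, joined through a carbon with one carbon between it and the oxygen. On each side the group stands on that same meta carbon, so it sits on no atom whose bonds change and next to none: it is further off, with the phenyl ring between it and N9.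

Gas phase and electronic energy are common to the four reaction energies; reactants and products keep the structures optimised at B3LYP-D3(BJ)/def2-SVP, at whichever level their energy is computed; which member has the lower, that is the more negative, reaction energy is said only for differences above 1.0 kcal/mol; one definition serves both members: right-hand side less left-hand side, taken between the separate, relaxed molecules of the two sides.

At B3LYP-D3(BJ)/def2-SVP, 43.9 kcal/mol is computed as the reaction energy of the oxazol-2-yl member, 45.1 kcal/mol as that of the 3-furyl member; the difference comes to 1.2 kcal/mol, and the lower value belongs to the oxazol-2-yl member.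

Taken at ωB97M-V/def2-TZVP, the reaction energy is 48.1 kcal/mol in the oxazol-2-yl member's case and 49.4 kcal/mol in the 3-furyl member's; the difference comes to 1.3 kcal/mol, and the lower value belongs to the oxazol-2-yl member.

On paper, the 3-furyl member's reaction forwards and the oxazol-2-yl member's backwards add up to an exchange, whose energy is the 3-furyl member's reaction energy less the oxazol-2-yl member's.

From B3LYP-D3(BJ)/def2-SVP to ωB97M-V/def2-TZVP, +4.2 kcal/mol is the shift of the oxazol-2-yl member's reaction energy and +4.3 kcal/mol that of the 3-furyl member's; that takes the difference from +1.2 kcal/mol to +1.3 kcal/mol: a change of 0.1 kcal/mol.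

Within the class (86 counted pairs from 41 reactions), one reaction energy shifts by 4.2 kcal/mol and a pair's difference by 0.2 kcal/mol (median sizes); in eight pairs out of ten the difference changes by 0.6 kcal/mol at most; of 49 pairs with a lower member at B3LYP-D3(BJ)/def2-SVP, that member is still the lower at ωB97M-V/def2-TZVP in 49, the other one in none, and the call is too close in none; this pair was itself counted for the class.

On a further pair from this class, take the difference at ωB97M-V/def2-TZVP to be its value at B3LYP-D3(BJ)/def2-SVP: within 0.6 kcal/mol of that value eight times out of ten; the lower member stays the lower in 49 of 49 pairs that can be ranked; a difference changes by 0.2 kcal/mol in the median, a reaction energy on its own shifts by 4.2 kcal/mol: at least twice as much; what is measured is the change of level, not the error of either level.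

This pair's own difference changes by 0.1 kcal/mol between the two settings, within the rule's 0.6 kcal/mol; at B3LYP-D3(BJ)/def2-SVP as at ωB97M-V/def2-TZVP, the lower reaction energy belongs to the oxazol-2-yl member.

How often such an estimate holds was counted on some computed cases of the class; for further cases it may hold less often.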